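Notes to self on a forecast and how it came out. What the forecaster could see: the two drawn reactants, the drawn product, the list of bonds that change, and the method. What it could not see: any energy, any length, any bond order. The reaction is `C[CH:7]([CH:8]=[O:9])[C:6](N)=O.C[OH:1]>>C[O:1][CH:7](C)[CH:8]([OH:9])[C:6](N)=O`, and partner A is `C[CH:7]([CH:8]=[O:9])[C:6](N)=O`, which bears C6, C7, C8 and O9, and partner B is `C[OH:1]`, which bears O1 and H1.

Reading the drawings alone. C7 carries a methyl group, the aldehyde carbon C8 and the amide carbon C6. In the product C6 is attached to C8, and C7 carries the methoxy oxygen O1. So C8-C6 forms and C7-C6 breaks, which moves the amide group over to the neighbouring carbon. C7-O1 forms at the carbon that gives the amide group away. O1-H1 breaks and O9-H1 forms, so the hydroxyl hydrogen ends up on the former aldehyde oxygen. The reacting atoms form a ring of six at the transition state.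

The forecaster's line of thought, kept short. The forecaster reasoned that many bonds have to change in one transition state with no solvent to steady any separation of charge, so the barrier should be very high. It reasoned that a carbonyl carbon would be a poor migrating group, which should add to the cost, but that premise is probably mistaken, as acyl groups often shift readily to a neighbouring electron-poor carbon. The methyl group on C7 and the amide nitrogen were expected to help only slightly. The forecaster judged the hydrogen transfer to be the easiest part and expected it to be roughly midway at the saddle point. It expected H1 to stay somewhat closer to O1, since O1 would still be building its bond to C7 and would not yet be strongly acidic. The forecaster argued that the rearrangement of the heavy atoms would be the hard part and would be only partly advanced, so the transition state should be central.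

Now the calculation, starting with geometry. On the side that H1 leaves, the optimised saddle point has O1-H1 measuring 1.01 Å at the transition state, against O1-H1 measuring 0.97 Å at the reactant end of the path. The blind forecast of 1.15 Å for O1-H1 at the transition state was 0.14 Å too long, which counts as a hit. On the receiving side the structure shows O9-H1 measuring 1.65 Å, with O9-H1 measuring 0.97 Å at the product end of the path. For this contact, the blind forecast of 1.30 Å for O9-H1 at the transition state was 0.35 Å too short. The carbon skeleton at the same point has C8-C6 measuring 1.71 Å and C7-C6 measuring 2.32 Å, and the methanol oxygen stands off with C7-O1 measuring 2.34 Å.

Energy next. The convention for these notes: energies are given in electronic energy at ωB97M-V/def2-TZVP//B3LYP-D3(BJ)/def2-SVP in the gas phase, unless something else is named, and a barrier is counted from the complex of the two partners. Splitting the climb into its parts, the 71.8 kcal/mol of electronic energy to distort partner A, the 1.4 kcal/mol of electronic energy to distort partner B and the electronic interaction energy of -22.2 kcal/mol between them add up to the barrier of 51.0 kcal/mol in electronic energy above the separated molecules at B3LYP-D3(BJ)/def2-SVP in the gas phase. From the complex, the computed climb is a barrier of 62.6 kcal/mol in electronic energy above the complex of the two partners at ωB97M-V/def2-TZVP//B3LYP-D3(BJ)/def2-SVP in the gas phase. The blind forecast of 54.0 kcal/mol for the barrier in electronic energy above the complex of the two partners at ωB97M-V/def2-TZVP//B3LYP-D3(BJ)/def2-SVP in the gas phase was 8.6 kcal/mol too low. The overall change is a -6.7 kcal/mol reaction energy in electronic energy between the minima at the two ends of the path at ωB97M-V/def2-TZVP//B3LYP-D3(BJ)/def2-SVP in the gas phase.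

How far along is each bond? A definition to keep in mind: bond orders are Wiberg bond orders in the IAO basis and charges are IAO charges, at B3LYP-D3(BJ)/def2-SVP. For the migrating amide carbon, C7-C6 has made 85% of its change in bond order at the transition state, and C8-C6 has made 67% of its change in bond order. For the methanol oxygen, C7-O1 has made 19% of its change in bond order. For the hydrogen, O1-H1 has made 14% of its change in bond order and O9-H1 has made 13% of its change in bond order. Over the whole set, on average the several forming and breaking bonds stand at 39% of their change in bond order. Where the saddle point lies on the path: the blind forecast that the transition state would be central does not hold: the saddle point is early.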